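`C[C:4]#[N+:9][CH2-:5].CC[C:2]#[CH:8]>>CC[C:2]1=[CH:8][CH2:5][N:9]=[C:4]1C`

`C[C:4]#[N+:9][CH2-:5].c1cncc([C:2]#[CH:8])c1>>C[C:4]1=[N:9][CH2:5][CH:8]=[C:2]1c1cccnc1`

The two reactions shown share their class: either one, taken from left to right as drawn, is a 1,3-dipolar cycloaddition of a nitrile ylide to an alkyne.

Both the ethyl member and the 3-pyridyl member have one and the same nitrile ylide on the left-hand side: a methyl group stands on C4, C4 is triply bonded to N9, and N9, with a formal positive charge, carries the methylene carbon C5, with a formal negative charge. Its partner on the left-hand side is a terminal alkyne, in which the hydrogen-bearing carbon C8 is triply bonded to C2. The right-hand side of each reaction is a single molecule. That molecule is a five-membered ring with one nitrogen atom in it. Two bonds form in both members: C4-C2 and C5-C8. C2-C8, triple on the left-hand side, is a double bond on the right-hand side. The triple bond at N9 is likewise a double bond there, and both formal charges are gone. The changed group stands on C2: an ethyl group in the ethyl member, a 3-pyridyl group in the 3-pyridyl member. On each side it sits directly on an atom whose bonds change: an alkyne carbon on the left-hand side, and the ring carbon between C4 and C8 on the right-hand side. The ring nitrogen of the 3-pyridyl group lies further off, with two ring carbons between it and C2.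

At neither level is a structure relaxed again: reactants and products stand as optimised at B3LYP-D3(BJ)/def2-SVP; a reaction energy is, for both members, the difference between the separate, relaxed molecules of the two sides, left-hand side subtracted from right-hand side; gas phase and electronic energy are common to the four reaction energies; which member has the lower, that is the more negative, reaction energy is said only for differences above 1.0 kcal/mol. For the reaction energy at B3LYP/def2-SVP the calculation returns -86.6 kcal/mol for the ethyl member and -85.0 kcal/mol for the 3-pyridyl member, so that the ethyl member lies 1.6 kcal/mol lower. The reaction energies at B3LYP-D3(BJ)/def2-SVP are -93.1 kcal/mol (the ethyl member) and -92.4 kcal/mol (the 3-pyridyl member); neither is named as the lower, since 0.7 kcal/mol is too close to call. Run the 3-pyridyl member's reaction forwards and the ethyl member's backwards, on paper: the energy of that exchange is the 3-pyridyl member's reaction energy less the ethyl member's. The shifts from B3LYP/def2-SVP to B3LYP-D3(BJ)/def2-SVP are -6.5 kcal/mol (the ethyl member) and -7.4 kcal/mol (the 3-pyridyl member); that takes the difference from +1.6 kcal/mol to +0.7 kcal/mol: a change of 0.9 kcal/mol. Within the class (330 counted pairs from 305 reactions), the median shift of a reaction energy is 7.0 kcal/mol in size, the median change of a difference 0.7 kcal/mol; eight in ten differences change by 1.4 kcal/mol or less; of 218 pairs with a lower member at B3LYP/def2-SVP, that member is still the lower at B3LYP-D3(BJ)/def2-SVP in 161, the other one in 1, and the call is too close in 56; the pairs counted for the class include this pair. If a further pair from the class is to be judged, take the difference at B3LYP-D3(BJ)/def2-SVP to be its value at B3LYP/def2-SVP: within 1.4 kcal/mol of that value eight times out of ten; of the 218 ranked pairs the ranking survives in 161; a difference changes by 0.7 kcal/mol in the median, a reaction energy on its own shifts by 7.0 kcal/mol: at least twice as much; whether either level is right in itself, these counts do not say. In this pair the difference changes by 0.9 kcal/mol, within the rule's 1.4 kcal/mol; at B3LYP/def2-SVP the lower reaction energy belongs to the ethyl member; at B3LYP-D3(BJ)/def2-SVP the call is too close.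

How often such an estimate holds was counted on some computed cases of the class; for further cases it may hold less often.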